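`C1CC[CH:3]=[N+:6]([O-:4])C1.FC(F)(F)[N:9]=[CH2:5]`

Two bonds have to be made here, C3-N9 and O4-C5, and the drawing breaks none outright: `C1CC[CH:3]=[N+:6]([O-:4])C1.FC(F)(F)[N:9]=[CH2:5]>>FC(F)(F)[N:9]1[C@@H:3]2CCCC[N:6]2[O:4][CH2:5]1`. The step drawn here, read from left to right, is a 1,3-dipolar cycloaddition of a nitrone to an imine. Let us read the left side slowly. The nitrone `C1CC[CH:3]=[N+:6]([O-:4])C1` is a six-membered ring with one nitrogen, N6, and N6 carries the formal positive charge. O4 hangs on N6 and carries the formal negative charge. C3 is the ring carbon joined to N6 by the double bond, and it bears one hydrogen. The imine `FC(F)(F)[N:9]=[CH2:5]` has C5 as a methylene end, doubly bonded to N9, and N9 bears the trifluoromethyl group.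

Now the right side. C3 ends up tied to N9, and O4 to C5. C3-N6 drops to a single bond. N9-C5 drops to a single bond. N9, C3, N6, O4 and C5 close into a ring. The product `FC(F)(F)[N:9]1[CH2:5][O:4][N:6]2CCCC[C@H:3]21` holds a five-membered ring fused to the six-membered one. The calculation takes the exo transition state, where the trifluoromethyl group on N9 points away from N6, the dipole's middle atom.

Two conventions go on the board as we turn to the path. By bond order is meant the Wiberg bond order in the IAO basis. Unless something else is named, an energy here is an electronic energy at B3LYP-D3(BJ)/def2-SVP in the gas phase and a barrier is counted from the complex of the two partners.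

Our eyes go to C3-N9 and O4-C5: the point at 3% of the stretch of the path in which the bonds change has an electronic energy at B3LYP-D3(BJ)/def2-SVP in the gas phase of 1.8 kcal/mol above the complex of the two partners, with 2.77 Å for C3-N9 (bond order 0.05), 2.32 Å for O4-C5 (0.16).

Where on the way to C3-N9 and O4-C5 does the transition state lie? 51% of the stretch of the path in which the bonds change lies before the transition state. Judged by how far the bond changes have come at the transition state, 41% on average (under 40% early, over 60% late), the transition state is central; the per cent of the stretch says where it lies on the way, which is another measure. The path runs in one stage.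

And how high does the transition state for making C3-N9 and O4-C5 stand? The calculation gives a barrier that comes to 7.9 kcal/mol above the complex of the two partners, in electronic energy at B3LYP-D3(BJ)/def2-SVP in the gas phase, and beside it stands a barrier that comes to 7.3 kcal/mol above the complex of the two partners, in electronic energy at ωB97M-V/def2-TZVP//B3LYP-D3(BJ)/def2-SVP in the gas phase.

O4-C5 is further along than C3-N9 at the transition state. We look again at C3-N9 and O4-C5: the point at 51% of the stretch of the path in which the bonds change has an electronic energy at B3LYP-D3(BJ)/def2-SVP in the gas phase of 7.9 kcal/mol above the complex of the two partners, with 2.29 Å for C3-N9 (bond order 0.25), 1.76 Å for O4-C5 (0.57).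

The path goes on beyond the point at 51% of that stretch: the energy there is still 24.2 kcal/mol above the minimum at the product end of the path. For the whole step we have a reaction energy of -16.3 kcal/mol between the minima at the two ends of the path, in electronic energy at B3LYP-D3(BJ)/def2-SVP in the gas phase.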